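A: Take `C[C:6]1=[CH:4][C@@H:1]2[C:9](=O)[O:10][C@H:5]1[C:8](Br)=[CH:3]2>>C[c:6]1[cH:4][cH:1][cH:3][c:8](Br)[cH:5]1.O=[C:9]=[O:10]`. The bridgehead C5 carries the ring oxygen O10, and its neighbours are C6, with the methyl group, and C8, with the bromine. The other bridgehead, C1, carries the carbonyl carbon C9, and its neighbours C3 and C4 each bear one hydrogen.

B: Which bonds have to go?

A: C1-C9 and C5-O10 break. The carbon ring left behind has six atoms and keeps the methyl group and the bromine.

A: As drawn, from left to right, this step is a retro-Diels-Alder loss of carbon dioxide from the bicyclic adduct of a 2-pyrone and an alkyne.

B: What would one have expected from the structures alone?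

A: The forecaster reasoned that forming a benzene ring and carbon dioxide should release a great deal of energy. It thought that the transition state should already have part of the benzene ring's character and that the stable departing molecule should ease the climb. The methyl group and the bromine were expected to act as remote spectators.

B: How high is the climb, then?

A: The convention comes first: barriers are counted from the reactant at its lowest located minimum; unless something else is named they are given in electronic energy, in the gas phase, at ωB97M-V/def2-TZVP//B3LYP-D3(BJ)/def2-SVP. The calculation finds a barrier of 20.9 kcal/mol in electronic energy above the reactant at its lowest located minimum at ωB97M-V/def2-TZVP//B3LYP-D3(BJ)/def2-SVP in the gas phase. The blind forecast of 24.0 kcal/mol for the barrier in electronic energy above the reactant at its lowest located minimum at ωB97M-V/def2-TZVP//B3LYP-D3(BJ)/def2-SVP in the gas phase came out 3.1 kcal/mol too high.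

B: That is the bare electronic energy. Now the zero-point energy?

A: With it comes a barrier of 19.0 kcal/mol in electronic energy with zero-point energy above the reactant at its lowest located minimum at ωB97M-V/def2-TZVP//B3LYP-D3(BJ)/def2-SVP in the gas phase.

B: And the next kind of energy?

A: The enthalpy of activation is the heat content of the saddle point minus that of the reactant, with zero-point and thermal energy counted in both. Here the calculation has a barrier of 19.2 kcal/mol in enthalpy above the reactant at its lowest located minimum at ωB97M-V/def2-TZVP//B3LYP-D3(BJ)/def2-SVP in the gas phase.

B: Free energy?

A: That kind comes as a barrier of 18.8 kcal/mol in free energy (harmonic, 1 atm) above the reactant at its lowest located minimum at ωB97M-V/def2-TZVP//B3LYP-D3(BJ)/def2-SVP in the gas phase. The other treatment of the low modes brings a barrier of 18.8 kcal/mol in free energy (low modes after Grimme, 1 atm) above the reactant at its lowest located minimum at ωB97M-V/def2-TZVP//B3LYP-D3(BJ)/def2-SVP in the gas phase.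

B: And the standard state?

A: Changing it brings a barrier of 18.8 kcal/mol in free energy (harmonic, 1 M) above the reactant at its lowest located minimum at ωB97M-V/def2-TZVP//B3LYP-D3(BJ)/def2-SVP in the gas phase and a barrier of 18.8 kcal/mol in free energy (low modes after Grimme, 1 M) above the reactant at its lowest located minimum at ωB97M-V/def2-TZVP//B3LYP-D3(BJ)/def2-SVP in the gas phase.

B: Where else could the count start?

A: The end of the path is a zero of its own, with a barrier of 20.9 kcal/mol in electronic energy above the minimum at the reactant end of the path at ωB97M-V/def2-TZVP//B3LYP-D3(BJ)/def2-SVP in the gas phase.

B: Where does the step lead?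

A: The path ends with a -47.2 kcal/mol reaction energy in electronic energy between the minima at the two ends of the path at ωB97M-V/def2-TZVP//B3LYP-D3(BJ)/def2-SVP in the gas phase. Another level gives a -52.3 kcal/mol reaction energy in electronic energy between the minima at the two ends of the path at B3LYP-D3(BJ)/def2-SVP in the gas phase. The products bring a -43.8 kcal/mol reaction energy in electronic energy between the separate, relaxed molecules of the two sides at ωB97M-V/def2-TZVP//B3LYP-D3(BJ)/def2-SVP in the gas phase. The blind forecast of -52.0 kcal/mol for the reaction energy in electronic energy between the separate, relaxed molecules of the two sides at ωB97M-V/def2-TZVP//B3LYP-D3(BJ)/def2-SVP in the gas phase came out 8.2 kcal/mol too low.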